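Looking at `[nH]1nc(cc1C(=O)c1[c:7]([O:4][C:3](C)(C)[CH:8]=[CH2:5])[cH:6][c:1](F)c(Cl)c1)C(F)(F)F>>C[C:3](=[CH:8][CH2:5][C@@H:6]1[C:1](=C(Cl)C=C(C(c2cc(n[nH]2)C(F)(F)F)=O)[C:7]1=[O:4])F)C`, the forecaster reasoned that the product would give up a benzene ring, so the barrier should stay high.

The change drawn is a Claisen shift of an allyl aryl ether.

In the reactant, O4 joins C3 to the ring carbon C7. C3 carries two methyl groups and the vinyl group made of C8 and C5. C6 is the ring carbon next to C7 and bears a hydrogen, and its other ring neighbour, C1, bears the fluorine. As drawn, C3-O4 breaks and C5-C6 forms. In the product, C6 carries the new side chain and O4 is a carbonyl oxygen on C7. C8-C3 becomes double, and C5-C8 drops to a single bond.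

The forecaster reasoned that the two methyl groups on C3 would weaken the carbon-oxygen bond. It also reasoned that they would stabilise the developing allyl fragment at that end. The new trisubstituted alkene in the product should help as well. These effects should lower the barrier below that of the parent ether. The aroyl group, the chlorine and the fluorine should add a small further benefit by making the phenoxy fragment a better leaving partner.

The forecaster pictured a transition state resembling an allyl cation paired with a phenoxide-like fragment. The tertiary centre should tolerate the cleavage, so C3-O4 should be stretched well beyond its normal length. Attack on a ring carbon should develop late, so C5-C6 should remain long at the transition state.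

OrbMol v2 (a neural network potential) produced both energies and geometries. Barriers count from the minimum at the start of the path, in gas-phase electronic energy, except where stated.

The calculation arrives at a 29.2 kcal/mol barrier. The blind guess of 30.0 kcal/mol for the barrier lay 0.8 kcal/mol too high. Next comes a reaction energy of 5.8 kcal/mol, from start to end of the path. The barrier is that of a single initial conformer.

The saddle point itself can now be read bond by bond. The Wiberg bond orders were computed with GFN2-xTB. The two bonds drawn as changing appear there as C3-O4 with a bond order of 0.19 at the saddle point and C5-C6 with a bond order of 0.29. On the ring side, the same structure has C7-C6 with a bond order of 1.19, C6-C1 with a bond order of 1.28 and O4-C7 with a bond order of 1.45. Around C8, it has C8-C3 with a bond order of 1.40 and C5-C8 with a bond order of 1.50.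

On the oxygen side, the reactant has C3-O4 at 1.47 Å at the reactant end of the path, and the saddle point has a C3-O4 length of 2.25 Å at the saddle point. The guess of 2.30 Å for C3-O4 was 0.05 Å too long. For the new carbon-carbon bond, the product has C5-C6 of length 1.57 Å in the path's last minimum, and the saddle point has C5-C6 of length 2.23 Å in the transition state. The forecast of 2.50 Å for C5-C6 was 0.27 Å too long. The potential imitates ωB97M-V in def2-TZVPD. The energy of the saddle point was lowered by three tenths of a kcal/mol, a correction fitted to DFT on like steps.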